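The fluoro member: `F/[CH:2]=[CH:4]/[CH:1]=[CH2:6].O=C[CH:9]=[CH2:5]>>O=C[C@H:9]1[CH2:6][CH:1]=[CH:4][C@H:2](F)[CH2:5]1`. The ethyl member: `CC/[CH:2]=[CH:4]/[CH:1]=[CH2:6].O=C[CH:9]=[CH2:5]>>CC[C@@H:2]1[CH:4]=[CH:1][CH2:6][C@@H:9](C=O)[CH2:5]1`.

The two reactions shown share their class: either one, taken from left to right as drawn, is a Diels-Alder reaction.

Both reactions have the same partner on the left-hand side, a three-carbon molecule with the double bond C9-C5 and a formyl group on C9. Beside it stands a diene, one in each member, with the double bonds C2-C4 and C6-C1 joined by the single bond C1-C4. The right-hand side of each reaction holds one molecule, a six-membered carbon ring running through C9, C6, C1, C4, C2 and C5. It has two bonds that the left-hand side lacks: C6-C9 and C2-C5 form, and they close the ring. C6-C1, C4-C2 and C9-C5 each drop to a single bond, and C1-C4 rises to a double bond, the one double bond of the ring. Every pair of atoms bonded on the left-hand side remains bonded on the right-hand side. The one group that is changed is the substituent on C2: a fluoro group in the fluoro member, an ethyl group in the ethyl member. On the left-hand side it sits on a terminal carbon of the diene; on the right-hand side it sits on the ring carbon joined to C4 and C5. In both members, then, it stands directly on an atom whose bonds change.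

What is compared throughout is the electronic reaction energy in the gas phase; for both members the reaction energy is taken between the separate, relaxed molecules of the two sides, right-hand side less left-hand side; the four numbers rest on the structures optimised at B3LYP-D3(BJ)/def2-SVP; two reaction energies within 1.0 kcal/mol of each other are too close to call; otherwise the more negative one is named as the lower.

The fluoro member's reaction energy at M06-2X/def2-TZVP amounts to -45.5 kcal/mol, the ethyl member's to -41.8 kcal/mol; the two differ by 3.7 kcal/mol, with the fluoro member the lower.

At ωB97M-V/def2-TZVP the reaction energy of the fluoro member is -47.5 kcal/mol and that of the ethyl member -43.9 kcal/mol: a difference of 3.6 kcal/mol, and the fluoro member lies lower.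

Run the ethyl member's reaction forwards and the fluoro member's backwards, on paper: the energy of that exchange is the ethyl member's reaction energy less the fluoro member's.

As the level changes, the fluoro member's reaction energy shifts by -2.0 kcal/mol, the ethyl member's by -2.1 kcal/mol; the difference between the two changes by 0.1 kcal/mol, from +3.7 kcal/mol to +3.6 kcal/mol.

The count for this class covers 3,579 pairs built from 3,823 reactions: a reaction energy shifts by 2.6 kcal/mol in the median, a difference by 0.2 kcal/mol (sizes only); eight in ten differences change by 0.4 kcal/mol at most; 2,149 pairs can be ranked at M06-2X/def2-TZVP, and at ωB97M-V/def2-TZVP the ranking is unchanged in 2,058, reversed in none and lost, as too close, in 91; this pair was itself counted.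

On a further pair from this class, no correction is applied: the difference at M06-2X/def2-TZVP is taken over at ωB97M-V/def2-TZVP, and eight times out of ten that misses by 0.4 kcal/mol or less; the ranking is kept in 2,058 of 2,149 ranked pairs; for a single reaction energy the median shift is 2.6 kcal/mol, two times the difference's 0.2 kcal/mol or more; agreement between the two settings is counted; the accuracy of either level is a separate matter.

This pair's own difference changes by 0.1 kcal/mol between the two settings, within the rule's 0.4 kcal/mol; the ranking is the same both times: the fluoro member lies lower at M06-2X/def2-TZVP and at ωB97M-V/def2-TZVP.

How often such an estimate holds was counted on some computed cases of the class; for further cases it may hold less often.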